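`C[Si:6](C)(C)[CH2:2][C:3](c1ccoc1)=[O:4]>>C[Si:6](C)(C)[O:4][C:3](c1ccoc1)=[CH2:2]`

`C[Si:6](C)(C)[CH2:2][C:3](C1CC1)=[O:4]>>C[Si:6](C)(C)[O:4][C:3](C1CC1)=[CH2:2]`

One class holds both reactions shown: taken from left to right as drawn, either one is a 1,3-shift of a silyl group from carbon to oxygen.

Both reactions carry the same trimethylsilyl group, with its silicon labelled Si6, and the same three labelled atoms C2, C3 and O4. On the left-hand side of each stands a ketone: C3 is the carbonyl carbon, O4 its oxygen, and C2 a methylene carbon between C3 and Si6. On the right-hand side of each stands a silyl enol ether, in which Si6 sits on O4 and C2 is a terminal methylene end. In the 3-furyl member and the cyclopropyl member alike, Si6-O4 forms and Si6-C2 breaks, while C2-C3 rises to a double bond and C3-O4 drops to a single bond. The one group that is changed is the ring substituent: the 3-furyl group in the 3-furyl member, the cyclopropyl group in the cyclopropyl member. On the left-hand side this group is bonded directly to C3, the carbonyl carbon. On the right-hand side it is bonded directly to C3, the inner alkene carbon. On both sides it therefore sits on an atom whose bonds change, with C2 and O4 each reached across C3.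

Structures are not part of the comparison: reactants and products are the gas-phase ones in both media; reaction energies are ranked with their signs, the more negative being the lower, and not ranked at 1.0 kcal/mol or less apart; for both members the reaction energy is taken between the reactant and the product, each at its lowest located minimum, right-hand side less left-hand side; only the medium changes; the reaction energies stay electronic and at B3LYP-D3(BJ)/def2-SVP. The 3-furyl member's reaction energy in the gas phase amounts to -6.6 kcal/mol, the cyclopropyl member's to -5.8 kcal/mol; neither is named as the lower, since 0.8 kcal/mol is too close to call. The reaction energies in a conductor-like polarizable continuum model of acetonitrile are -5.0 kcal/mol (the 3-furyl member) and -3.8 kcal/mol (the cyclopropyl member); the difference comes to 1.2 kcal/mol, and the lower value belongs to the 3-furyl member. The cyclopropyl member's reaction energy less the 3-furyl member's equals the energy of an exchange on paper, in which the cyclopropyl member's reaction runs forwards and the 3-furyl member's backwards. The 3-furyl member's reaction energy shifts by +1.6 kcal/mol between the gas phase and the conductor-like model of acetonitrile; the cyclopropyl member's shifts by +2.0 kcal/mol; the difference was +0.8 kcal/mol and becomes +1.2 kcal/mol: a change of 0.4 kcal/mol. For this class the count runs over 196 pairs, which draw on 185 reactions: this change of medium shifts a reaction energy by 1.9 kcal/mol and the difference within a pair by 0.4 kcal/mol, median sizes; in eight pairs out of ten the difference changes by at most 0.7 kcal/mol; 145 pairs can be ranked in the gas phase, and in the conductor-like model of acetonitrile the ranking is unchanged in 135, reversed in none and lost, as too close, in 10; this pair is one of the pairs counted for the class. Given a further pair from this class, carry the difference in the gas phase over unchanged; eight times out of ten the difference in the conductor-like model of acetonitrile lies within 0.7 kcal/mol of that; of the 145 ranked pairs the ranking survives in 135; single reaction energies are shifted at least twice as much, 1.9 kcal/mol against 0.4 kcal/mol in the median; agreement between the two settings is counted; the accuracy of the continuum model is a separate matter. Carried over unchanged, this pair's difference would be off by 0.4 kcal/mol, within the 0.7 kcal/mol allowed; in the gas phase no lower member can be named, while in the conductor-like model of acetonitrile the 3-furyl member lies lower.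

How often such an estimate holds was counted on some computed cases of the class; for further cases it may hold less often.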